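`N#CC[C:4](CC#N)=[S+:7][O-:1].FC(F)(F)[C:5]#[CH:8]`

The ring in which the bonds change has five atoms at the saddle point, C4, S7, O1, C8 and C5, and they belong to this step: `N#CC[C:4](CC#N)=[S+:7][O-:1].FC(F)(F)[C:5]#[CH:8]>>N#CC[C:4]1(CC#N)[S:7][O:1][CH:8]=[C:5]1C(F)(F)F`

What do the drawn structures say about the partners? C4 carries two methylene arms, each ending in a cyano group, and a double bond joins it to S7. S7 bears a formal positive charge and is joined to O1, which bears a formal negative charge. In the alkyne, C5 holds the trifluoromethyl group and C8 holds a hydrogen.

Which bonds change as drawn? Two new bonds form, C4-C5 and O1-C8. C4-S7 drops to a single bond, and the triple bond C5-C8 becomes a double bond. As drawn, from left to right, this step is a 1,3-dipolar cycloaddition of a sulfine (a thiocarbonyl oxide) to an alkyne.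

Where do the structures of this step come from? The saddle point and the minima on both sides were optimised at B3LYP-D3(BJ)/def2-SVP, and each other level named below is a single point on those geometries. The level is B3LYP-D3(BJ)/def2-SVP in the gas phase and the energies are given in electronic energy, unless something else is named; a barrier is counted from the separated molecules.

Two matters remain open. What does each other level do to the barrier, and what number does each level give?

Take the shifts, beginning with a change of basis set alone. What does going to B3LYP-D3(BJ)/6-31G(d) do? In electronic energy in the gas phase, the change from B3LYP-D3(BJ)/def2-SVP to B3LYP-D3(BJ)/6-31G(d)//B3LYP-D3(BJ)/def2-SVP moves the barrier, counted from the separated molecules, by 0.8 kcal/mol, which counts as about the same.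

The next level has another functional and another basis set. What does going to ωB97X-D/6-311+G(d,p) do? In electronic energy in the gas phase, the change from B3LYP-D3(BJ)/def2-SVP to ωB97X-D/6-311+G(d,p)//B3LYP-D3(BJ)/def2-SVP raises the barrier, counted from the separated molecules, by 8.8 kcal/mol.

One level remains, and it also differs in both functional and basis set. What does going to ωB97M-V/def2-TZVP do? In electronic energy in the gas phase, the change from B3LYP-D3(BJ)/def2-SVP to ωB97M-V/def2-TZVP//B3LYP-D3(BJ)/def2-SVP raises the barrier, counted from the separated molecules, by 11.3 kcal/mol.

How high, then, is the barrier itself at each of the four levels? The geometry's own level opens the series, and the calculation has a barrier in electronic energy above the separated molecules at B3LYP-D3(BJ)/def2-SVP in the gas phase that comes to 7.9 kcal/mol. The first single point brings a barrier in electronic energy above the separated molecules at B3LYP-D3(BJ)/6-31G(d)//B3LYP-D3(BJ)/def2-SVP in the gas phase that comes to 7.1 kcal/mol. Next stands a barrier in electronic energy above the separated molecules at ωB97X-D/6-311+G(d,p)//B3LYP-D3(BJ)/def2-SVP in the gas phase that comes to 16.7 kcal/mol. The series closes with a barrier in electronic energy above the separated molecules at ωB97M-V/def2-TZVP//B3LYP-D3(BJ)/def2-SVP in the gas phase that comes to 19.2 kcal/mol.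

And what separates the two sides of the step at these levels? In the same order of levels, the computed value opens with a reaction energy in electronic energy between the separate, relaxed molecules of the two sides at B3LYP-D3(BJ)/def2-SVP in the gas phase that comes to -72.5 kcal/mol. The first single point brings a reaction energy in electronic energy between the separate, relaxed molecules of the two sides at B3LYP-D3(BJ)/6-31G(d)//B3LYP-D3(BJ)/def2-SVP in the gas phase that comes to -71.5 kcal/mol. Next stands a reaction energy in electronic energy between the separate, relaxed molecules of the two sides at ωB97X-D/6-311+G(d,p)//B3LYP-D3(BJ)/def2-SVP in the gas phase that comes to -67.0 kcal/mol. The series closes with a reaction energy in electronic energy between the separate, relaxed molecules of the two sides at ωB97M-V/def2-TZVP//B3LYP-D3(BJ)/def2-SVP in the gas phase that comes to -59.6 kcal/mol.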